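What is actually drawn? The reaction is `C[C-:1]([CH:3]=[CH2:9])[N+:4]#[C:8]c1ccc(Br)cc1>>C[C:1]1=[CH:3][CH2:9][C:8](c2ccc(Br)cc2)=[N:4]1`. On the left, C1 carries the formal negative charge, a methyl group, N4 and a vinyl group whose inner carbon is C3 and whose terminal carbon is C9. N4 carries the formal positive charge and is triply bonded to C8, and C8 bears a bromophenyl group. On the right, C1, C3, C9, C8 and N4 make up a ring of five atoms. As drawn, from left to right, this step is a 1,5-electrocyclisation of a C-vinyl nitrile ylide.

The drawing demands one new bond, C8-C9, and it shows no bond that breaks. C1-C3 rises to a double bond, and C3-C9 drops to a single bond. C1-N4 is drawn single on both sides. The triple bond at N4 is drawn as a double bond in the product.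

A drawing settles none of the open points. How far has C8-C9 closed at the saddle point? Has the double bond of the vinyl group given way there, and what of C1-N4?

Is there a saddle point for this step at all? The optimised structure has a single imaginary frequency of 361i cm-1, and the path runs in one stage. What about the distance across the closing gap? The calculation places C8-C9 at 2.45 Å at the transition state and C8-C9 at 1.51 Å at the product end of the path.

A distance leaves the degree of bonding open. By bond order is meant the Wiberg bond order in the IAO basis, by charge the IAO charge, at B3LYP-D3(BJ)/def2-SVP. C8-C9 stands at 24% of its change in bond order at the transition state. The chain of atoms shows C8-C9 with a bond order of 0.31, C1-C3 with a bond order of 1.31 and C3-C9 with a bond order of 1.59. The link to nitrogen appears as C1-N4 with a bond order of 1.38. The saddle point is early.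

Does charge shift at the two ends of the new bond on the way there? One end has a charge of -0.08 e on C8 at the reactant end of the path and a charge of 0.01 e on C8 at the transition state. The other end has a charge of -0.30 e on C9 at the reactant end of the path and a charge of -0.32 e on C9 at the transition state.

How high is the climb, then? The level is ωB97M-V/def2-TZVP//B3LYP-D3(BJ)/def2-SVP in the gas phase, the energies are given in electronic energy and a barrier is counted from the reactant at its lowest located minimum, unless something else is named. The step has to pass a 9.2 kcal/mol barrier above the reactant at its lowest located minimum, in electronic energy at ωB97M-V/def2-TZVP//B3LYP-D3(BJ)/def2-SVP in the gas phase. And where does it end? The path closes with a reaction energy that comes to -52.4 kcal/mol between the reactant and the product, each at its lowest located minimum, in electronic energy at ωB97M-V/def2-TZVP//B3LYP-D3(BJ)/def2-SVP in the gas phase.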